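`C=C[C:1]#[N+:6][O-:5].CN(C)/[CH:9]=[CH:3]/C#N`

Five atoms make up the ring in which the bonds change: C1, N6 and O5 from one molecule, C9 and C3 from the other. The molecule `C=C[C:1]#[N+:6][O-:5]` supplies the chain C1, N6, O5. As drawn, C1 is triply bonded to N6, N6 carries a formal positive charge, and O5, the end of the chain, carries a formal negative charge. The one substituent on this chain is a vinyl group on C1, whose carbon-carbon double bond lies outside the ring of reacting atoms. The molecule `CN(C)/[CH:9]=[CH:3]/C#N` supplies the carbon-carbon double bond C9-C3. C9 bears a dimethylamino group and one hydrogen, C3 bears a cyano group and one hydrogen, and the two groups stand on opposite sides of the double bond as drawn. The nitrogen of the dimethylamino group is bonded to two methyl groups and to C9.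

Two bonds form in this step: C1-C9 joins the carbon end of the chain to the carbon bearing the dimethylamino group, and O5-C3 joins the oxygen end to the carbon bearing the cyano group. C1-N6 drops to a double bond, and C9-C3 drops to a single bond. The product `C=C[C:1]1=[N:6][O:5][C@@H:3](C#N)[C@@H:9]1N(C)C` carries no formal charges. It contains a five-membered ring of three carbons, one nitrogen and one oxygen. Going round this ring, C1 is doubly bonded to N6, N6 is singly bonded to O5, O5 to C3, C3 to C9, and C9 back to C1. The vinyl group stays on C1, a ring carbon bonded to N6 and C9. The cyano group stays on C3, the ring carbon bonded to O5. The dimethylamino group stays on C9, the ring carbon bonded to C1. C3 and C9 each keep one hydrogen, and both are stereocentres in the product as drawn.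

A card of this reaction's class is counted over 33 reactions that we have computed ourselves, each with a path that joins its two ends; each is, as drawn, a 1,3-dipolar cycloaddition of a nitrile oxide to an alkene; all of them pair a nitrile oxide with an (E)-1,2-disubstituted alkene, and vary in the group on the nitrile oxide's carbon and in the (E) group on the beta carbon of the unsaturated nitrile. Energies are electronic energies at ωB97M-V/def2-TZVP//B3LYP-D3(BJ)/def2-SVP in the gas phase; a barrier counts from the separated molecules. Eight of ten barriers of the card lie between 10.8 kcal/mol and 21.3 kcal/mol; the median is 14.0 kcal/mol. The card's test on itself: each member is left out in turn and given the median of the others; the mean absolute error is 4.5 kcal/mol, and 9% of the estimates lie within two kcal/mol. This reaction's own estimate, made without it, is 14.0 kcal/mol. Computed for this reaction itself, the barrier is 23.0 kcal/mol. Among the card's barriers this one lies over the upper end of the span that holds eight of ten. The estimate came out 9.0 kcal/mol too low, a miss larger than the card's mean error of 4.5 kcal/mol. At the saddle point, C1-C9: between 2.04 Å and 2.20 Å in eight of ten of the card's reactions, 2.14 Å by the card's estimate, 2.05 Å in the calculation; O5-C3: between 2.25 Å and 2.45 Å in eight of ten of the card's reactions, 2.32 Å by the card's estimate, 2.29 Å in the calculation. The saddle point is early, judged by how far the bond changes have come.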